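`CC[C@@:2]1(C2CC2)[CH2:4][C:1](=O)[O:8]1>>CC[C:2](C1CC1)=[CH2:4].O=[C:1]=[O:8]`

`CC[C@:2]1(c2cccc([N+](=O)[O-])c2)[CH2:4][C:1](=O)[O:8]1>>CC[C:2](c1cccc([N+](=O)[O-])c1)=[CH2:4].O=[C:1]=[O:8]`

The two reactions shown share their class: either one, taken from left to right as drawn, is a loss of carbon dioxide from a beta-lactone ([2+2] cycloreversion to an alkene).

Single change between the two: C2 bears a cyclopropyl group in the cyclopropyl member and a 3-nitrophenyl group in the 3-nitrophenyl member. Left-hand side in both: one molecule, a beta-lactone, built on a four-membered ring. Ring atoms in order: C2, C4, C1, O8, with O8 closing back onto C2. C1 is the carbonyl carbon and O8 the ring oxygen. Right-hand side in both: two molecules, an alkene and carbon dioxide.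

Bond changes, noted once for both members. C4-C1 breaks. C2-O8 breaks. With these two bonds gone, the ring is gone too. C4-C2 rises to a double bond, and this is the alkene, with C4 as its methylene end. O8-C1 rises to a double bond, and C1 now stands in carbon dioxide with O8 as one of its two oxygens. Nothing joins two atoms that were apart on the left-hand side.

Where the changed group sits: directly on C2, an atom whose bonds change. On the left-hand side it is a substituent of a ring carbon, and on the right-hand side a substituent of an alkene carbon. Carbon dioxide carries none of it. In the 3-nitrophenyl member, a carbon of the phenyl ring is the attachment point, and the nitro group stands on that ring further off, meta to that carbon.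

The level B3LYP-D3(BJ)/def2-SVP and electronic energy are common to the four reaction energies; both reaction energies are defined alike: the difference between the separate, relaxed molecules of the two sides, with the left-hand side subtracted; a difference of 1.0 kcal/mol or less is too close to call; above that, the lower reaction energy is the more negative or less positive one; reactants and products keep their gas-phase structures, and the solvent model is applied to these in a single-point calculation.

In the gas phase the reaction energy of the cyclopropyl member is -4.7 kcal/mol and that of the 3-nitrophenyl member -8.0 kcal/mol: the 3-nitrophenyl member is lower in reaction energy by 3.3 kcal/mol.

Taken in a conductor-like polarizable continuum model of acetonitrile, the reaction energy is -2.0 kcal/mol in the cyclopropyl member's case and -5.4 kcal/mol in the 3-nitrophenyl member's: a difference of 3.4 kcal/mol, and the 3-nitrophenyl member lies lower.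

On paper, the 3-nitrophenyl member's reaction forwards and the cyclopropyl member's backwards add up to an exchange, whose energy is the 3-nitrophenyl member's reaction energy less the cyclopropyl member's.

The cyclopropyl member's reaction energy shifts by +2.7 kcal/mol between the gas phase and the conductor-like model of acetonitrile; the 3-nitrophenyl member's shifts by +2.6 kcal/mol; the difference reads -3.3 kcal/mol in the gas phase and -3.4 kcal/mol in the conductor-like model of acetonitrile and so changes by 0.1 kcal/mol.

For 196 pairs from 106 reactions of the class, the median shift of a reaction energy is 2.7 kcal/mol in size, the median change of a difference 0.6 kcal/mol; eight in ten differences change by 1.0 kcal/mol or less; for the 140 pairs that can be ranked in the gas phase, the ranking in the conductor-like model of acetonitrile is the same in 120, reversed in none and too close to call in 20; that count includes this pair.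

In the case of one more pair from this class, carry the difference in the gas phase over unchanged; eight times out of ten the difference in the conductor-like model of acetonitrile lies within 1.0 kcal/mol of that; in 120 of the 140 ranked pairs the lower member stays the same; single reaction energies are shifted at least twice as much, 2.7 kcal/mol against 0.6 kcal/mol in the median; the counts compare one setting with the other and give no verdict on the continuum model.

Carried over unchanged, this pair's difference would be off by 0.1 kcal/mol, within the 1.0 kcal/mol allowed; in the gas phase as in the conductor-like model of acetonitrile, the lower reaction energy belongs to the 3-nitrophenyl member.

How often such an estimate holds was counted on some computed cases of the class; for further cases it may hold less often.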